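`CC[C:8]1=[CH:9][S:7][C:2](C)(C)[CH:5]=[CH:4]1>>CC/[C:8]([CH:9]=[S:7])=[CH:4]/[CH:5]=[C:2](C)C`

`C[C:2]1(C)[CH:5]=[CH:4][C:8](c2cccc(Cl)c2)=[CH:9][S:7]1>>C[C:2](C)=[CH:5]/[CH:4]=[C:8](/c1cccc(Cl)c1)[CH:9]=[S:7]`

Taken from left to right as drawn, the one reaction is a six-electron ring opening of a 2H-thiopyran, in which the bond from sulfur to the saturated ring carbon breaks, to an open-chain thiocarbonyl compound with a cis middle double bond and so is the other.

One thing separates the two drawings: C8 carries an ethyl group in the ethyl member and a 3-chlorophenyl group in the 3-chlorophenyl member. On the left-hand side of each reaction stands a six-membered ring of one sulfur and five carbons. Read round the ring, the atoms are S7, C9, C8, C4, C5 and C2, and then S7 again. The double bonds lie at C8-C9 and C5-C4, and C2 holds two methyl groups. On the right-hand side stands an open chain, with S7 at one end, bonded to C9 alone, and C2 with its two methyl groups at the other.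

The bond changes are the same in both members. S7-C2 breaks. S7-C9 rises to a double bond. C4-C8 rises to a double bond. C2-C5 rises to a double bond. C8-C9 drops to a single bond. C5-C4 drops to a single bond.

The changed group sits on C8 on both sides, an atom whose two ring bonds both change. At the left it stands on a ring carbon. At the right it stands on a carbon of the middle double bond, with the thiocarbonyl carbon C9 beside it. On both sides C8 lies two bonds from S7 through C9, and three bonds from C2 through C4 and C5.

Which member has the lower, that is the more negative, reaction energy is said only for differences above 1.0 kcal/mol; right-hand side less left-hand side, taken between the reactant and the product, each at its lowest located minimum: that is either member's reaction energy; the four numbers rest on the structures optimised at B3LYP-D3(BJ)/def2-SVP, on which the harmonic frequencies are computed at the same level; the level B3LYP-D3(BJ)/def2-SVP and the gas phase are common to the four reaction energies; each free energy is that of ideal gases at 1 atm and 298.15 K.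

The ethyl member has a reaction energy of 10.5 kcal/mol in electronic energy, the 3-chlorophenyl member one of 13.4 kcal/mol; the ethyl member's reaction energy is the lower of the two, by 2.9 kcal/mol.

The reaction energies in free energy are 7.7 kcal/mol (the ethyl member) and 10.2 kcal/mol (the 3-chlorophenyl member): the ethyl member is lower in reaction energy by 2.5 kcal/mol.

Subtracting the ethyl member's reaction energy from the 3-chlorophenyl member's gives the energy of a formal exchange: the 3-chlorophenyl member's reaction forwards, the ethyl member's backwards.

On going from electronic energy to free energy the reaction energy of the ethyl member shifts by -2.8 kcal/mol, the one of the 3-chlorophenyl member by -3.2 kcal/mol; the difference between the two changes by 0.4 kcal/mol, from +2.9 kcal/mol to +2.5 kcal/mol.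

Within the class (222 counted pairs from 205 reactions), this change of the kind of energy shifts a reaction energy by 2.8 kcal/mol and the difference within a pair by 0.3 kcal/mol, median sizes; in eight pairs out of ten the difference changes by at most 0.6 kcal/mol; of 181 pairs with a lower member in electronic energy, that member is still the lower in free energy in 171, the other one in none, and the call is too close in 10; this pair was itself counted.

For one more pair from the class, no correction is applied: the difference in electronic energy is taken over in free energy, and eight times out of ten that misses by 0.6 kcal/mol or less; the ranking is kept in 171 of 181 ranked pairs; single reaction energies are shifted at least twice as much, 2.8 kcal/mol against 0.3 kcal/mol in the median; the counts compare one setting with the other and give no verdict on the harmonic treatment.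

This pair: a change of 0.4 kcal/mol in the difference, within the 0.6 kcal/mol that covers eight pairs in ten; the ethyl member stays the lower member, in electronic energy and in free energy.

How often such an estimate holds was counted on some computed cases of the class; for further cases it may hold less often.

The electronic reaction energies are better taken from ωB97M-V/def2-TZVP, which on the same geometries gives +17.5 kcal/mol for the ethyl member and +19.5 kcal/mol for the 3-chlorophenyl member.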